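Notes to self, starting from the groups at the reacting atoms in `O=c1o[cH:8][cH:6][cH:2][cH:4]1.CS[C:3]#[C:5]C>>CS[C:3]1=[C:5](C)[C@@H:8]2OC(=O)[C@H:4]1[CH:2]=[CH:6]2`. The step drawn here, read from left to right, is a Diels-Alder reaction of a 2-pyrone with an alkyne. The pyrone `O=c1[cH:4][cH:2][cH:6][cH:8]o1` is a six-membered ring of five carbons and one oxygen, with a carbonyl group on the ring carbon next to that oxygen. At one end of its reacting stretch, C8 carries the ring oxygen and one hydrogen; at the other end, C4 carries the carbonyl carbon and one hydrogen. Between them, C6 and C2 carry one hydrogen each. The alkyne `C[C:5]#[C:3]SC` has a methylthio group on C3 and a methyl group on C5. The product `CS[C:3]1=[C:5](C)[C@H:8]2[CH:6]=[CH:2][C@@H:4]1C(=O)O2` is a bicyclic lactone with C4 and C8 as its bridgeheads. Three links join those two atoms: C2 and C6 in one, C3 and C5 in another, the carbonyl carbon and the ring oxygen in the third. Two new bonds appear: C4-C3 joins the carbon next to the carbonyl to the methylthio-bearing carbon, and C8-C5 joins the carbon on the ring oxygen to the methyl-bearing carbon. No bond is gone from the drawing. C4-C2 drops to a single bond, C6-C8 drops to a single bond, and C2-C6 rises to a double bond. The triple bond C3-C5 is drawn double on the product side. One set of geometries, optimised at B3LYP-D3(BJ)/def2-SVP, serves both levels; the energies are electronic, in the gas phase; reaction energies are differences between the separate, relaxed molecules of the two sides. At B3LYP/def2-SVP this step's reaction energy is -26.0 kcal/mol; at B3LYP-D3(BJ)/def2-SVP it is -36.4 kcal/mol; the shift is -10.4 kcal/mol. For this class (389 counted steps), the shift has a median of -9.0 kcal/mol, eight of ten from -10.6 kcal/mol to -7.8 kcal/mol; among those counted, this step lies inside that span. On a further step of the class, take 9.0 kcal/mol off the value at B3LYP/def2-SVP, and the result estimates that step's reaction energy at B3LYP-D3(BJ)/def2-SVP, usually to within 1.6 kcal/mol, as far as that span reaches from the median; what the margin covers is the shift's spread among the counted steps, not the error of either level. For this step the rule yields -26.0 kcal/mol less 9.0 kcal/mol, that is -35.0 kcal/mol, against -36.4 kcal/mol at B3LYP-D3(BJ)/def2-SVP; the two values lie 1.4 kcal/mol apart, inside the margin.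

How often such an estimate holds was counted on some computed cases of the class; for further cases it may hold less often.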